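`CC[N:7]=[N+:4]=[N-:8].COB(OC)/[CH:2]=[CH:3]/C`

Two new bonds have to be made, N7-C2 and N8-C3, and each of them joins one partner to the other. The reaction as drawn is `CC[N:7]=[N+:4]=[N-:8].COB(OC)/[CH:2]=[CH:3]/C>>CC[N:7]1[N:4]=[N:8][C@H:3](C)[C@H:2]1B(OC)OC`. On the left stand the azide `CCN=[N+]=[N-]` and the alkene `C/C=C/B(OC)OC`; on the right stands `CCN1N=N[C@H](C)[C@H]1B(OC)OC`.

As drawn, from left to right, this step is a 1,3-dipolar cycloaddition of an azide to an alkene.

Take the labels along the azide chain. N7 carries the ethyl group, N4 stands in the middle, and N8 is the terminal nitrogen. As drawn, N4 carries the formal positive charge and N8 the formal negative charge; in the product every atom is drawn neutral. In the alkene, C2 carries the boron atom with its two methoxy groups, and C3 carries the methyl group.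

N7 goes to C2 and N8 goes to C3, so the boron atom ends up on the carbon joined to the nitrogen with the ethyl group. In the drawing, C2-C3 drops to a single bond, and N7-N4 drops to a single bond as well. The product holds a five-membered ring of three nitrogen atoms and two carbon atoms. In that ring, N7 is bonded to N4 and C2, and N8 is bonded to N4 and C3. The boron atom and its two methoxy groups stay outside the ring, on C2.

The drawing ends there, and the path needs numbers. Here the level is B3LYP-D3(BJ)/def2-SVP in the gas phase, energies are told in electronic energy and a barrier is measured from the complex of the two partners, save where something else is named. Bond orders are Wiberg bond orders in the IAO basis. The path has a single stage.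

The atoms to look at are N7 and C2, and N8 and C3, the two pairs that end up bonded. In the calculation, 27% of the way along the stretch of the path in which the bonds change, the electronic energy at B3LYP-D3(BJ)/def2-SVP in the gas phase lies 15.9 kcal/mol above the complex of the two partners; N7-C2 measures 2.34 Å (bond order 0.14), N8-C3 measures 2.32 Å (0.18).

Where does the transition state lie? The transition state is reached at 46% of the stretch of the path in which the bonds change.

How far have the bond changes come at that point? Judged by how far the bond changes have come at the transition state, 36% on average (under 40% early, over 60% late), the transition state is early; the per cent of the stretch says where it lies on the way, which is another measure.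

How high does the transition state stand? The calculation assigns it a barrier of 18.7 kcal/mol at B3LYP-D3(BJ)/def2-SVP in the gas phase, in electronic energy, above the complex of the two partners. Beside that value stands a barrier of 23.9 kcal/mol at ωB97M-V/def2-TZVP//B3LYP-D3(BJ)/def2-SVP in the gas phase, in electronic energy, above the complex of the two partners.

Then look again at N7 and C2, and at N8 and C3, the two pairs on which the ring closes. Along the computed path, 74% of the way along the stretch of the path in which the bonds change, the electronic energy at B3LYP-D3(BJ)/def2-SVP in the gas phase lies 9.3 kcal/mol above the complex of the two partners; N7-C2 measures 1.90 Å (bond order 0.63), N8-C3 measures 1.75 Å (0.77).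

From the point at 74% of that stretch the energy has 29.7 kcal/mol yet to fall to the minimum at the product end of the path. The step comes out with a -20.4 kcal/mol reaction energy at B3LYP-D3(BJ)/def2-SVP in the gas phase, in electronic energy, between the minima at the two ends of the path.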